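`C/[N+:2]([O-:7])=[CH:5]/c1cccs1.OC[C:8]#[CH:3]`

Let us start with what hangs on the atoms that react. In the nitrone half, C5 carries a thiophene ring and one hydrogen and is double-bonded to N2; N2 carries a methyl group and the formal plus charge, and O7 on N2 carries the formal minus charge. In the alkyne half, C3 is the terminal carbon with its hydrogen, and C8 carries the hydroxymethyl group. On the board we write `C/[N+:2]([O-:7])=[CH:5]/c1cccs1.OC[C:8]#[CH:3]>>C[N:2]1[O:7][C:8](CO)=[CH:3][C@H:5]1c1cccs1`.

As drawn, from left to right, this step is a 1,3-dipolar cycloaddition of a nitrone to an alkyne.

Two bonds form, C5-C3 and O7-C8. C5-N2 drops to a single bond, and C3-C8, triple on the left, is double on the right. The product holds a five-membered ring of N2, O7, C8, C3 and C5, with the methyl group still on N2, the hydroxymethyl group on C8 and the thiophene ring on C5.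

We found the saddle point and the minima on both sides at B3LYP-D3(BJ)/def2-SVP; each other level we discuss is a single-point energy on those same structures. So we have two questions for the board. How far does the barrier shift from level to level, and how high does it stand at each? Here the level is B3LYP-D3(BJ)/def2-SVP in the gas phase, energies are told in electronic energy and a barrier is measured from the complex of the two partners, save where something else is named.

We write the levels in a column, one functional after another, one basis set after another, and begin at the top. With B3LYP-D3(BJ)/def2-SVP as the reference, B3LYP/6-31G(d)//B3LYP-D3(BJ)/def2-SVP moves the barrier, counted from the complex of the two partners, by no more than 0.3 kcal/mol, in electronic energy in the gas phase: the two values count as about the same. The next row keeps that basis set. With B3LYP-D3(BJ)/def2-SVP as the reference, B3LYP-D3(BJ)/6-31G(d)//B3LYP-D3(BJ)/def2-SVP gives a barrier, counted from the complex of the two partners, that is 1.7 kcal/mol lower, in electronic energy in the gas phase. The row below it keeps the functional of the geometry and changes the basis set. With B3LYP-D3(BJ)/def2-SVP as the reference, B3LYP-D3(BJ)/def2-TZVP//B3LYP-D3(BJ)/def2-SVP gives a barrier, counted from the complex of the two partners, that is 1.8 kcal/mol higher, in electronic energy in the gas phase. The bottom row changes the functional and keeps the basis set of the geometry. With B3LYP-D3(BJ)/def2-SVP as the reference, ωB97X-D/def2-SVP//B3LYP-D3(BJ)/def2-SVP moves the barrier, counted from the complex of the two partners, by no more than 0.7 kcal/mol, in electronic energy in the gas phase: the two values count as about the same.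

Now for the barriers themselves, down the same column. Keeping the structures of the saddle point and of the minima on both sides as B3LYP-D3(BJ)/def2-SVP gave them, the barrier in electronic energy above the complex of the two partners in the gas phase is 23.6 kcal/mol at B3LYP-D3(BJ)/def2-SVP, 23.9 kcal/mol at B3LYP/6-31G(d), 21.9 kcal/mol at B3LYP-D3(BJ)/6-31G(d), 25.4 kcal/mol at B3LYP-D3(BJ)/def2-TZVP and 24.3 kcal/mol at ωB97X-D/def2-SVP.

What about the reaction energy, with the geometry's own level again at the head of the column? Here the calculation has a -25.8 kcal/mol reaction energy at B3LYP-D3(BJ)/def2-SVP in the gas phase, in electronic energy, between the minima at the two ends of the path. The top row carries a -28.0 kcal/mol reaction energy at B3LYP/6-31G(d)//B3LYP-D3(BJ)/def2-SVP in the gas phase, in electronic energy, between the minima at the two ends of the path. The next row carries a -28.4 kcal/mol reaction energy at B3LYP-D3(BJ)/6-31G(d)//B3LYP-D3(BJ)/def2-SVP in the gas phase, in electronic energy, between the minima at the two ends of the path. Below it stands a -23.5 kcal/mol reaction energy at B3LYP-D3(BJ)/def2-TZVP//B3LYP-D3(BJ)/def2-SVP in the gas phase, in electronic energy, between the minima at the two ends of the path. The bottom row carries a -34.0 kcal/mol reaction energy at ωB97X-D/def2-SVP//B3LYP-D3(BJ)/def2-SVP in the gas phase, in electronic energy, between the minima at the two ends of the path.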